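The question is what separates the four cycloaddition paths open to the diene `ClC1=CC=CCC1` and the ester `C=CC(=O)OC`, and how high the barrier of each one is.

All four paths start from these same two molecules, and what differs is the way the two meet. In `Cl[C:6]1=[CH:1][CH:3]=[CH:4]CC1` the diene runs from C6 through C1 and C3 to C4, and the chlorine sits on C6, one of its two ends. In `COC(=O)[CH:8]=[CH2:9]` the ester group sits on C8, and C9 is the methylene end. Two bonds form on every path, but the atoms they join depend on the orientation. In the ortho orientation, C6-C8 and C4-C9 form, as in `Cl[C:6]1=[CH:1][CH:3]=[CH:4]CC1.COC(=O)[CH:8]=[CH2:9]>>COC(=O)[C@@H:8]1[C@@:6]2(Cl)CC[C@H:4]([CH:3]=[CH:1]2)[CH2:9]1`. In the meta orientation, C6-C9 and C4-C8 form, as in `Cl[C:6]1=[CH:1][CH:3]=[CH:4]CC1.COC(=O)[CH:8]=[CH2:9]>>COC(=O)[C@@H:8]1[C@H:4]2CC[C@:6](Cl)([CH:1]=[CH:3]2)[CH2:9]1`. On all four paths C1-C3 rises to a double bond, while C6-C1, C3-C4 and C8-C9 each drop to a single bond.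

Each orientation goes by two names, endo and exo, and in every transition state the ester carbonyl group is s-cis to the C8-C9 double bond, with the reacting atoms in a ring of six atoms. The product is `COC(=O)[C@H]1C[C@H]2C=C[C@]1(Cl)CC2` for endo ortho, `COC(=O)[C@H]1C[C@@]2(Cl)C=C[C@@H]1CC2` for endo meta, `COC(=O)[C@H]1C[C@@H]2C=C[C@@]1(Cl)CC2` for exo ortho and `COC(=O)[C@@H]1C[C@@]2(Cl)C=C[C@@H]1CC2` for exo meta.

Bond orders are Wiberg bond orders in the IAO basis and charges are IAO charges, at B3LYP-D3(BJ)/def2-SVP. Three matters are open. How far have the new bonds come at each transition state? How high is each barrier? Can one path be named ahead of the others?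

For C6-C8 and C4-C9, the two forming bonds have made 36% of their change in bond order on average at the transition state of the endo ortho path, and the two forming bonds have made 35% of their change in bond order on average at the transition state of the exo ortho path. For C6-C9 and C4-C8, the two forming bonds have made 35% of their change in bond order on average at the transition state of the endo meta path, and the two forming bonds have made 35% of their change in bond order on average at the transition state of the exo meta path. As for the position on the path, the transition state is early in all four paths.

What do C8 and C9 carry at these transition states? The optimised structures have a charge of -0.21 e on C8 at the transition state of the endo ortho path and a charge of -0.25 e on C9. Beside these stand a charge of -0.20 e on C8 at the transition state of the endo meta path and a charge of -0.25 e on C9.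

Now the energies. What follows is electronic energy at ωB97M-V/def2-TZVP on geometries from B3LYP-D3(BJ)/def2-SVP in the gas phase wherever nothing else is named, with each barrier counted from the separated molecules. The calculation comes to a barrier of 17.1 kcal/mol in electronic energy above the separated molecules at ωB97M-V/def2-TZVP//B3LYP-D3(BJ)/def2-SVP in the gas phase on the endo ortho path. Next stands a barrier of 17.3 kcal/mol in electronic energy above the separated molecules at ωB97M-V/def2-TZVP//B3LYP-D3(BJ)/def2-SVP in the gas phase on the endo meta path. Then comes a barrier of 18.2 kcal/mol in electronic energy above the separated molecules at ωB97M-V/def2-TZVP//B3LYP-D3(BJ)/def2-SVP in the gas phase on the exo ortho path. The fourth value is a barrier of 18.2 kcal/mol in electronic energy above the separated molecules at ωB97M-V/def2-TZVP//B3LYP-D3(BJ)/def2-SVP in the gas phase on the exo meta path.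

Can the two endo paths be told apart? Here the barrier in electronic energy above the separated molecules at ωB97M-V/def2-TZVP//B3LYP-D3(BJ)/def2-SVP in the gas phase of the endo ortho path and that of the endo meta path lie 0.2 kcal/mol apart, which counts as about the same. The endo ortho path and the endo meta path lie too close to name a winner.

Now set the exo paths beside the endo ortho path. In the calculation, from the exo ortho path to the endo ortho path the barrier in electronic energy above the separated molecules at ωB97M-V/def2-TZVP//B3LYP-D3(BJ)/def2-SVP in the gas phase goes down by 1.1 kcal/mol, from 18.2 kcal/mol to 17.1 kcal/mol. Likewise, from the exo meta path to the endo ortho path the barrier in electronic energy above the separated molecules at ωB97M-V/def2-TZVP//B3LYP-D3(BJ)/def2-SVP in the gas phase goes down by 1.1 kcal/mol, from 18.2 kcal/mol to 17.1 kcal/mol. Across the series the calculation has a range of 1.1 kcal/mol between the lowest and the highest value of the barrier in electronic energy above the separated molecules at ωB97M-V/def2-TZVP//B3LYP-D3(BJ)/def2-SVP in the gas phase in the series. Within the exo pair, the barrier in electronic energy above the separated molecules at ωB97M-V/def2-TZVP//B3LYP-D3(BJ)/def2-SVP in the gas phase on the exo ortho path, 18.2 kcal/mol, and that on the exo meta path, 18.2 kcal/mol, are about the same. Across the meta pair, the barrier in electronic energy above the separated molecules at ωB97M-V/def2-TZVP//B3LYP-D3(BJ)/def2-SVP in the gas phase on the exo meta path, 18.2 kcal/mol, and that on the endo meta path, 17.3 kcal/mol, are about the same.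

What sets the transition states apart in their shape? One question concerns the synchronicity of the two new bonds. For the four paths, in rising order of the synchronicity at the transition state: the endo ortho path, 0.71, and the exo ortho path, 0.72, about the same; the endo meta path, 0.84, and the exo meta path, 0.84, about the same. A second question concerns the ortho pair alone: which new bond has come further? Here at the transition state of the endo ortho path, C4-C9 is further along than C6-C8, and at the transition state of the exo ortho path, C4-C9 is further along than C6-C8.

Each path ends in its own product, and the last question is what the whole reaction gives on each. The calculation has a reaction energy of -37.7 kcal/mol in electronic energy between the separate, relaxed molecules of the two sides at ωB97M-V/def2-TZVP//B3LYP-D3(BJ)/def2-SVP in the gas phase on the endo ortho path. Next stands a reaction energy of -39.4 kcal/mol in electronic energy between the separate, relaxed molecules of the two sides at ωB97M-V/def2-TZVP//B3LYP-D3(BJ)/def2-SVP in the gas phase on the endo meta path. Then comes a reaction energy of -38.5 kcal/mol in electronic energy between the separate, relaxed molecules of the two sides at ωB97M-V/def2-TZVP//B3LYP-D3(BJ)/def2-SVP in the gas phase on the exo ortho path. The fourth value is a reaction energy of -39.8 kcal/mol in electronic energy between the separate, relaxed molecules of the two sides at ωB97M-V/def2-TZVP//B3LYP-D3(BJ)/def2-SVP in the gas phase on the exo meta path.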